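Take this reaction as drawn, `C/[N+:9]([CH2-:2])=[CH:6]/C#N.[CH2:8]=[CH2:4]>>C[N:9]1[CH2:2][CH2:4][CH2:8][C@@H:6]1C#N`, and begin with what sits on the reacting atoms. What does N9 carry? It carries a methyl group, which stays on it throughout, and it bears a formal positive charge. On one side of N9 stands C2, a bare methylene end with a formal negative charge. On the other side stands C6, joined to N9 by a double bond, and C6 holds one hydrogen and the cyano group. So you are looking at a chain of three heavy atoms, C2, N9 and C6, with a carbon substituent on one end and none on the other.

What about the second partner? It is ethylene: C8 and C4 are joined by a double bond and each carries two hydrogens. Nothing on it tells C4 from C8 as drawn; the labels alone do that.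

Now, which bonds must form? Read the connections off the product. C2 is bonded to C4, so C2-C4 forms. C6 is bonded to C8, so C6-C8 forms. C8-C4 drops to a single bond, and so does N9-C6. Two bonds form in this one step, and each end of the chain gets one of them.

What do you get? Count around the product: N9, C2, C4, C8 and C6 make a five-membered ring, a pyrrolidine. The methyl group stands on N9 and the cyano group on C6. The formal charges of the chain are gone from the drawing. C6 now holds four different substituents, so the product is drawn with a defined configuration there.

How high is the saddle point on the way to that ring?

Each number in a solvent rests on single points at the gas-phase geometries, in electronic energy at B3LYP-D3(BJ)/def2-SVP, and is set against the gas phase; the barrier is counted from the complex of the two partners; up to 0.5 kcal/mol counts as about the same. For the joining of the two partners, the calculation gives a barrier of 4.3 kcal/mol in the gas phase. In acetonitrile the conductor-like model raises the barrier by 1.1 kcal/mol and SMD raises it by 1.1 kcal/mol. In toluene the conductor-like model raises the barrier by 0.6 kcal/mol and SMD raises it by 0.6 kcal/mol. Acetonitrile and toluene leave the barrier about where the other does, 0.5 kcal/mol apart, both in the conductor-like model. The charges are IAO charges. The labelled atoms are C2, N9 and C6 of the chain and C4 and C8 of ethylene; C2-C4 and C6-C8 form at them, and C8-C4 and N9-C6 drop to single bonds. Signs aside, the labelled atoms bear 0.13 e less charge at the transition state than at the reactant end of the path. Take 100 steps computed alike whose labelled atoms bear over 0.10 e less charge, signs aside, at the transition state: acetonitrile in the conductor-like model lowers the barrier in 31 of them, leaves it about the same in 36 and raises it in 33; this step is among the 33 with the higher barrier; in SMD acetonitrile raises this step's barrier.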